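How many ways can this substituted furan and its nitroso partner add to each other, and how do those paths compare?

Let us begin at the fork. All four paths start from the same two molecules, `COC[c:2]1o[cH:3][cH:5][cH:4]1` and `C[N:7]=[O:1]`. In the five-membered ring, C2 carries the methoxymethyl group and stands next to the ring oxygen, and C3 is the other carbon next to that oxygen. C4 is joined to C2, C5 is joined to C3, and C4 and C5 are joined to each other. In the partner, N7 carries a methyl group and has a double bond to O1.

Each path closes two new bonds, one from N7 and one from O1, and they go to C2 and C3. What differs is the pairing. On the meta paths, as in `COC[c:2]1o[cH:3][cH:5][cH:4]1.C[N:7]=[O:1]>>COC[C@:2]12O[C@H:3]([CH:5]=[CH:4]1)[N:7](C)[O:1]2`, C3-N7 forms and C2-O1 forms. On the ortho paths, as in `COC[c:2]1o[cH:3][cH:5][cH:4]1.C[N:7]=[O:1]>>COC[C@:2]12O[C@H:3]([CH:5]=[CH:4]1)[O:1][N:7]2C`, C2-N7 forms and C3-O1 forms. Each pairing then goes by two names, exo and endo. The exo meta path leads to `COC[C@@]12C=C[C@@H](O1)N(C)O2`, the endo meta path to `COC[C@]12C=C[C@H](O1)N(C)O2`, the exo ortho path to `COC[C@]12C=C[C@H](ON1C)O2` and the endo ortho path to `COC[C@@]12C=C[C@@H](ON1C)O2`. Within each pairing the exo and endo products are drawn as mirror images, but the hand drawn is arbitrary, since each path gives both enantiomers.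

Whatever the pairing, the reacting atoms form a ring of six atoms at the transition state. On every path C5-C4 rises to a double bond, C3-C5 and C4-C2 each drop to a single bond, and N7-O1 drops to a single bond.

For what comes next, the charges are IAO charges and the bond orders are of Wiberg's kind, in the IAO basis, at B3LYP-D3(BJ)/def2-SVP. Three questions are open. Which of the two new bonds has come further at each transition state? How high is each barrier? Does the reaction energy go along with the barrier?

Take the exo meta path. On average the two forming bonds stand at 50% of their change in bond order at the transition state of the exo meta path, and C3-N7 is further along than C2-O1 at the transition state of the exo meta path. The balance between the two new bonds appears as a synchronicity of 0.74 at the transition state of the exo meta path.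

Its endo partner closes the same two bonds. On average the two forming bonds stand at 55% of their change in bond order at the transition state of the endo meta path, and at the transition state of the endo meta path, C2-O1 is less advanced than C3-N7. Here the optimised structure has a synchronicity of 0.65 at the transition state of the endo meta path.

Now change the pairing, and watch C2-N7 and C3-O1. On average the two forming bonds stand at 53% of their change in bond order at the transition state of the exo ortho path, and at the transition state of the exo ortho path, C3-O1 is less advanced than C2-N7. This structure comes with a synchronicity of 0.79 at the transition state of the exo ortho path.

One path of the four remains. On average the two forming bonds stand at 57% of their change in bond order at the transition state of the endo ortho path, and at the transition state of the endo ortho path, C3-O1 is less advanced than C2-N7. The balance here appears as a synchronicity of 0.71 at the transition state of the endo ortho path.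

Now the heights of the barriers. The level is ωB97M-V/def2-TZVP//B3LYP-D3(BJ)/def2-SVP in the gas phase, the energies are given in electronic energy and a barrier is counted from the separated molecules, unless something else is named. In the calculation, in rising order of the barrier in electronic energy above the separated molecules at ωB97M-V/def2-TZVP//B3LYP-D3(BJ)/def2-SVP in the gas phase: the endo meta path, 15.7 kcal/mol, and the endo ortho path, 16.6 kcal/mol, about the same; the exo meta path, 19.8 kcal/mol; the exo ortho path, 22.3 kcal/mol.

Look closely at the two endo paths. The calculation finds that the barrier in electronic energy above the separated molecules at ωB97M-V/def2-TZVP//B3LYP-D3(BJ)/def2-SVP in the gas phase of the endo ortho path and that of the endo meta path lie 0.9 kcal/mol apart, which counts as about the same. The endo meta path and the endo ortho path lie too close to name a winner.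

Turning to the exo meta path, the barrier in electronic energy above the separated molecules at ωB97M-V/def2-TZVP//B3LYP-D3(BJ)/def2-SVP in the gas phase of the exo meta path lies 4.1 kcal/mol above that of the endo meta path. For the exo ortho path, the barrier in electronic energy above the separated molecules at ωB97M-V/def2-TZVP//B3LYP-D3(BJ)/def2-SVP in the gas phase of the exo ortho path lies 6.6 kcal/mol above that of the endo meta path.

Where does each saddle point stand along its path? The transition state is central in all four paths.

Which atoms carry charge at these saddle points? In rising order of the charge on O1 at the transition state: the endo meta path, -0.42 e; the exo meta path, -0.39 e, and the endo ortho path, -0.38 e, and the exo ortho path, -0.38 e, about the same. The endo paths show a charge of 0.28 e on C2 at the transition state of the endo meta path and a charge of 0.25 e on C2 at the transition state of the endo ortho path. The exo paths show a charge of 0.23 e on C2 at the transition state of the exo meta path and a charge of 0.22 e on C2 at the transition state of the exo ortho path.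

One more set of barriers belongs beside these. The exo meta path also has a 14.0 kcal/mol barrier in electronic energy above the separated molecules at B3LYP-D3(BJ)/def2-SVP in the gas phase on the exo meta path. The endo meta path has a 9.7 kcal/mol barrier in electronic energy above the separated molecules at B3LYP-D3(BJ)/def2-SVP in the gas phase on the endo meta path. The exo ortho path has a 16.3 kcal/mol barrier in electronic energy above the separated molecules at B3LYP-D3(BJ)/def2-SVP in the gas phase on the exo ortho path. The endo ortho path has an 11.3 kcal/mol barrier in electronic energy above the separated molecules at B3LYP-D3(BJ)/def2-SVP in the gas phase on the endo ortho path.

That leaves the products. Turning to them, in rising order of the reaction energy in electronic energy between the separate, relaxed molecules of the two sides at ωB97M-V/def2-TZVP//B3LYP-D3(BJ)/def2-SVP in the gas phase: the exo meta path, -9.1 kcal/mol, and the endo meta path, -8.6 kcal/mol, about the same; the endo ortho path, -7.2 kcal/mol, and the exo ortho path, -7.2 kcal/mol, about the same. The small gap between the exo meta and endo meta products can only come from the conformers computed. Does the reaction energy go along with the barrier here?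

Among the four paths, in two of the three pairs that differ in both, the lower barrier in electronic energy above the separated molecules at ωB97M-V/def2-TZVP//B3LYP-D3(BJ)/def2-SVP in the gas phase goes with the lower reaction energy between the separate, relaxed molecules of the two sides, in the other one with the higher: the two do not go one way together; in two further pairs the barrier differs though the reaction energy does not.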